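`O=Cc1cc[n:5][c:7]([N:9]=[N+:4]=[N-:6])c1`

On this pyridine an azide group sits on C7, the ring carbon right beside the ring nitrogen N5. A formyl group sits on the ring carbon opposite N5, with one further ring carbon between it and C7, and none of its atoms carries a label. The azide is a chain of three nitrogens: N9 is bonded to C7, N4 stands in the middle with a formal positive charge, and N6 stands at the end with a formal negative charge. Written out, the reaction is `O=Cc1cc[n:5][c:7]([N:9]=[N+:4]=[N-:6])c1>>O=Cc1cc[n:5]2[n:6][n:4][n:9][c:7]2c1`.

Only one molecule is involved, and the reactant and the product are isomers, so all three azide nitrogens stay in the molecule. To draw the product, take the end of the chain, N6, and join it to the ring nitrogen N5: N5-N6 is the new bond. That closes a five-membered ring of N5, N6, N4, N9 and C7, four nitrogens and one carbon, and this ring shares N5 and C7 with the six-membered ring. The reactant has one ring and the product has two. As drawn, no bond breaks: the chain stays whole and N9 stays on C7. N5 has two ring neighbours in the reactant and three in the product, where N6 is the new one. The formal charges of the azide are gone from the product, which is drawn with none at all. The formyl group stays where it was, on the same ring carbon.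

How high is the barrier to this ring closure? Each number in a solvent rests on single points at the gas-phase geometries, in electronic energy at B3LYP-D3(BJ)/def2-SVP, and is set against the gas phase; the barrier is counted from the minimum at the reactant end of the path; up to 0.5 kcal/mol counts as about the same. The calculation gives the ring closure a barrier of 20.7 kcal/mol in the gas phase. In acetonitrile the conductor-like model lowers the barrier by 1.2 kcal/mol and SMD lowers it by 2.1 kcal/mol. The atoms taking part remain N5, N6, N4, N9 and C7, and the formyl group stands outside the new ring. In toluene the conductor-like model lowers the barrier by 0.6 kcal/mol and SMD lowers it by 1.3 kcal/mol. In the conductor-like model the barrier comes out 0.6 kcal/mol lower in acetonitrile than in toluene. The charges are IAO charges. The labelled atoms are the ring nitrogen N5, the ring carbon C7 and the three azide nitrogens N9, N4 and N6, and the bonds that change at them are N5-N6, which forms, C7-N9 and N4-N6. The labelled atoms bear 0.35 e less charge, whatever its sign, at the transition state than at the reactant end of the path. In every 100 steps computed alike whose labelled atoms bear over 0.10 e less charge, signs aside, at the transition state, acetonitrile in the conductor-like model lowers the barrier in 31, raises it in 33 and leaves it about the same in 36: this step belongs to the 31 with the lower barrier; in SMD acetonitrile lowers this step's barrier.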